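What has to happen to the bonds in `C[C:3]1(C)[O:7][CH:2]=[C:5]1F>>C[C:3](C)=[C:5](F)[CH:2]=[O:7]`?

O7-C3 has to break, and no bond has to be made between atoms that stand apart in the reactant. The step drawn here, read from left to right, is a four-electron ring opening of a 2H-oxete. The reactant `C[C:3]1(C)[O:7][CH:2]=[C:5]1F` is a four-membered ring of O7, C2, C5 and C3, with a double bond between C2 and C5. C3 carries two methyl groups, C5 carries the fluorine, and C2 carries one hydrogen. The product `C[C:3](C)=[C:5](F)[CH:2]=[O:7]` is an open chain, an aldehyde with C2 as its carbonyl carbon. O7-C2 rises to a double bond. C5-C3 rises to a double bond. C2-C5 drops to a single bond.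

A barrier is counted from the reactant at its lowest located minimum; the structures are the gas-phase ones throughout, and a solvent model is laid on them in single-point calculations; all barriers rest on electronic energies from B3LYP-D3(BJ)/def2-SVP. The barrier of this step is 25.7 kcal/mol in the gas phase, 23.7 kcal/mol in a conductor-like polarizable continuum model of acetonitrile, and the shift is -2.0 kcal/mol. Looking at all 318 counted steps of this class, the same change of medium shifts the barrier by -1.7 kcal/mol in the median, and by -2.4 kcal/mol to -0.8 kcal/mol in eight of ten; this step belongs to those counted and lies within that span. Where a further step of this class comes in, to get the barrier in the conductor-like model of acetonitrile, take 1.7 kcal/mol off the one in the gas phase, the margin being 0.9 kcal/mol, the span's greatest distance from the median; the margin speaks of the shift alone and leaves open whether the continuum model is right; the margin of this class is larger than half of its median shift (0.9 kcal/mol against 1.7 kcal/mol): in eight of ten counted steps the barrier shifts the same way, by -2.4 kcal/mol at one end and -0.8 kcal/mol at the other. For the step at hand, 25.7 kcal/mol less 1.7 kcal/mol gives 24.0 kcal/mol; computed in the conductor-like model of acetonitrile, the barrier is 23.7 kcal/mol; the two lie 0.3 kcal/mol apart, inside the margin; without the 1.7 kcal/mol of the rule the gap is 2.0 kcal/mol.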